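In `O=[c:4]1[o:6][n:3][c:5](-[c:1]2ccc(F)cc2)[o:9]1>>O=[C:4]=[O:6].Fc1cc[c:1]([N:3]=[C:5]=[O:9])cc1`, C1-N3 has to form, and C1-C5, N3-O6 and C4-O9 have to break. The step drawn here, read from left to right, is a loss of carbon dioxide from a dioxazolone to an isocyanate (the Lossen type).

The reactant, `O=[c:4]1[o:6][n:3][c:5](-[c:1]2ccc(F)cc2)[o:9]1`, holds a five-membered ring of the atoms C4, O6, N3, C5 and O9. C4 is the carbonyl carbon of that ring: it carries an oxygen atom outside the ring and is bonded within the ring to O6 and O9. O6 links C4 to N3, and O9 links C4 to C5. N3 bears no substituent; its two neighbours are O6 and C5. C5 bears the aryl group, attached through C1. That group is a benzene ring with a fluorine atom para to C1, and the two ring carbons next to C1 each carry a hydrogen atom.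

Two products stand on the right of the arrow. `O=[C:4]=[O:6]` is carbon dioxide, made up of C4, O6 and the oxygen atom that C4 held outside the ring. `[O:9]=[C:5]=[N:3][c:1]1ccc(F)cc1` is the aryl isocyanate, in which C1 is bonded to N3, N3 to C5, and C5 to O9.

Read across the arrow, the labels give the account of the step. C1 changes its partner: C1-C5 breaks and C1-N3 forms, so the aryl group passes from the ring carbon C5 to the neighbouring nitrogen N3. The five-membered ring opens at two places: N3-O6 breaks and C4-O9 breaks, so C4 and O6 depart as part of one molecule. O6-C4 rises to a double bond, and C5-O9 rises to a double bond.

The neighbours of each atom can be counted on both sides. C4 has three neighbours in the reactant and two in carbon dioxide. C5 has three in the reactant, namely N3, O9 and C1, and two in the isocyanate, namely N3 and O9. N3 has two on both sides, with C1 in the place of O6. O6 and O9 each go from two neighbours to one. N3 and C5 stay bonded to each other in the same step, and the fluorine atom stays on the benzene ring.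

How far a bond has come means the share that it has made of its change in Wiberg bond order between the path's two ends; energies are electronic, at B3LYP-D3(BJ)/def2-SVP, in the gas phase, counted from the minimum at the reactant end of the path. The step has a barrier of 42.1 kcal/mol and a reaction energy of -45.2 kcal/mol. At the saddle point C1-N3 measures 2.14 Å (bond order 0.18), C1-C5 measures 1.52 Å (bond order 0.85), N3-O6 measures 1.93 Å (bond order 0.35) and C4-O9 measures 2.10 Å (bond order 0.22). The 255 steps of its class, computed alike, have a median of 45% for how far the four forming and breaking bonds have come at the saddle point, and eight of ten lie between 44% and 46%; here it is 45% on the mean: this step lies at that median. Up to a reaction energy of -46.1 kcal/mol, their median, these steps make up the more downhill half, with saddle points at a median of 45%; the other half at 45%: within a point of each other: in this class the two halves do not part; this step is of the less downhill half. Three classes, computed alike and ordered by their median reaction energies, each with that median and, behind it, the median of how far the bonds have come at its saddle points: this step's own class, 255 steps: -46.1 kcal/mol, 45%; 43 steps of the kind a 1,3-dipolar cycloaddition of a nitrile oxide to an imine: -33.2 kcal/mol, 24%; 31 steps of the kind a 1,3-dipolar cycloaddition of a nitrone to a carbonyl group: -6.6 kcal/mol, 47%. Within one point of the median of this step's class: there lie eight of ten or more of its steps, and so much a next step of the class has to allow for.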